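The first partner, `C=CC[N+:2](=[CH2:6])[O-:3]`, carries its reacting atoms in a row: the methylene carbon C6, the positively charged nitrogen N2 and the negatively charged oxygen O3. An allyl group sits on N2, and C6 bears only hydrogens. The second partner, `O=C[CH:9]=[CH2:8]`, has a carbon-carbon double bond between the methylene end C8 and C9, and C9 carries the aldehyde group.

The product `C=CC[N:2]1[CH2:6][CH2:8][C@H:9](C=O)[O:3]1` is a ring of five atoms as drawn. C6-C8 forms and O3-C9 forms. C6-N2 drops to a single bond, and C8-C9 drops to a single bond. The aldehyde group ends up on the ring carbon next to the ring oxygen, and the allyl group stays on nitrogen. In the transition state the reacting atoms form a ring of five atoms; its shape is exo, and the aldehyde carbonyl group is s-cis to the reacting C8-C9 double bond.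

Three things are open. Where do the atoms stand at the start of the stretch in which the bonds change? Where along that stretch is the top of the path, and how high is it? Do the two new bonds change at one pace?

Two conventions come in ahead of the numbers. For the energies, what follows is electronic energy at B3LYP-D3(BJ)/def2-SVP in the gas phase wherever nothing else is named, with each barrier counted from the complex of the two partners. For the electronic bookkeeping, charges are IAO charges and bond orders are Wiberg bond orders in the IAO basis.

Look now at the two gaps that have to close, the one between the two methylene carbons and the one between the oxygen and the aldehyde-bearing carbon. In the calculation, at 4% of the stretch of the path in which the bonds change the electronic energy at B3LYP-D3(BJ)/def2-SVP in the gas phase is 2.1 kcal/mol above the complex of the two partners, with C6-C8 at 2.71 Å (bond order 0.08), O3-C9 at 2.62 Å (0.05).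

Where is the top of the path? On the computed path the transition state lies at 43% of the stretch of the path in which the bonds change.

How high is that top? The climb comes out as an 8.6 kcal/mol barrier in electronic energy above the complex of the two partners at B3LYP-D3(BJ)/def2-SVP in the gas phase. A single-point energy on the same geometries turns it into a 12.8 kcal/mol barrier in electronic energy above the complex of the two partners at ωB97M-V/def2-TZVP//B3LYP-D3(BJ)/def2-SVP in the gas phase.

The next thing to look at is the same pair of contacts just beyond the top, each with its length and its bond order. There, at 51% of the stretch of the path in which the bonds change the electronic energy at B3LYP-D3(BJ)/def2-SVP in the gas phase is 7.2 kcal/mol above the complex of the two partners, with C6-C8 at 1.88 Å (bond order 0.64), O3-C9 at 2.30 Å (0.32).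

That leaves the question of sequence between the carbon-carbon contact and the carbon-oxygen contact. As for the sequence, along the path C6-C8 changes before O3-C9.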